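The reaction `O=[N+]([O-])c1ccc([C:5]#[N+:9][CH2-:6])cc1.c1csc([C:1]#[CH:2])c1>>O=[N+]([O-])c1ccc([C:5]2=[N:9][CH2:6][CH:2]=[C:1]2c2cccs2)cc1` starts from two molecules. In `O=[N+]([O-])c1ccc([C:5]#[N+:9][CH2-:6])cc1` the carbon C5 bears a nitrophenyl ring and is joined through N9 to the methylene end C6. In `c1csc([C:1]#[CH:2])c1` the alkyne carbon C1 bears a 2-thienyl ring and the alkyne carbon C2 bears a hydrogen. The bonds C5-C1 and C6-C2 form, and a ring of five atoms closes through C5, N9, C6, C2 and C1. The other member keeps the molecule with the nitrophenyl ring and carries a cyclopropyl ring on C1, as in `C1CC1[C:1]#[CH:2]`. The one change sits directly on an atom that takes up a new bond.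

The forecaster reasoned that density would be pushed onto C1 as C6 approached C2. It reasoned that a 2-thienyl ring would conjugate with the alkyne and delocalize that density. The forecaster judged a cyclopropyl ring weaker at this. The forecaster concluded that the 2-thienyl member would have the lower barrier, and it guessed a gap of definite size between the two members.

Unless something else is named, an energy here is an electronic energy at ωB97M-V/def2-TZVP on geometries from B3LYP-D3(BJ)/def2-SVP in the gas phase, and a barrier is counted from the separated molecules. The blind forecast that the 2-thienyl member would have the lower barrier does not hold: the barrier in electronic energy above the separated molecules at ωB97M-V/def2-TZVP//B3LYP-D3(BJ)/def2-SVP in the gas phase for the 2-thienyl member, 9.4 kcal/mol, is higher than that for the cyclopropyl member, 8.1 kcal/mol. On the size of the gap, the blind forecast of 2.5 kcal/mol for the gap by which the 2-thienyl member would lie below the other, both barriers taken in electronic energy above the separated molecules at ωB97M-V/def2-TZVP//B3LYP-D3(BJ)/def2-SVP in the gas phase, came out 3.8 kcal/mol too large. In the calculation, the barrier in electronic energy above the separated molecules at ωB97M-V/def2-TZVP//B3LYP-D3(BJ)/def2-SVP in the gas phase of the 2-thienyl member lies 1.3 kcal/mol above that of the cyclopropyl member. For the same two members, the barrier in electronic energy above the separated molecules at B3LYP-D3(BJ)/def2-SVP in the gas phase for the 2-thienyl member, 1.5 kcal/mol, is lower than that for the cyclopropyl member, 5.1 kcal/mol.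

Each transition state can now be read bond by bond. The bond orders are of Wiberg's kind, in the IAO basis and the charges are IAO charges, at B3LYP-D3(BJ)/def2-SVP. The transition state is early in both members. The group stands on C1. The bonds to ask about are C5-C1, at that carbon, and C6-C2, at its alkyne neighbour. C6-C2 is further along than C5-C1 at the transition state of the 2-thienyl member, and at the transition state of the cyclopropyl member, C6-C2 and C5-C1 are about equally far along. As for how evenly the two bonds change, the synchronicity at the transition state of the 2-thienyl member, 0.47, is smaller than that at the transition state of the cyclopropyl member, 0.90. The two members are about the same in the mean share of their change in bond order that the two forming bonds have made, the charge on C6 and the charge on C1, all at the transition state.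

The path ends at `O=[N+]([O-])c1ccc(C2=NCC=C2c2cccs2)cc1` for the 2-thienyl member and at `O=[N+]([O-])c1ccc(C2=NCC=C2C2CC2)cc1` for the cyclopropyl member. For these end points, the reaction energy in electronic energy between the separate, relaxed molecules of the two sides at ωB97M-V/def2-TZVP//B3LYP-D3(BJ)/def2-SVP in the gas phase for the cyclopropyl member, -96.7 kcal/mol, and that for the 2-thienyl member, -96.9 kcal/mol, are about the same.

Now the charges on two reacting atoms, C2 at the end of the alkyne and C5 beside the nitrophenyl ring. The charge on C2 at the transition state of the 2-thienyl member, -0.22 e, is more positive than that at the transition state of the cyclopropyl member, -0.27 e. The charge on C5 at the transition state of the 2-thienyl member, 0.14 e, is more positive than that at the transition state of the cyclopropyl member, 0.07 e. Does the charge on C5 go along with the barrier in this pair? In this pair the lower barrier in electronic energy above the separated molecules at ωB97M-V/def2-TZVP//B3LYP-D3(BJ)/def2-SVP in the gas phase goes with the less positive charge on C5 at the transition state.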